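At the reactant end of the path, before any bond has started to change, both molecules are still whole: `CC(C)[C:9](C)=[C:2]=O.CC[CH:5]=[O:7]>>CC[C@H:5]1[C@:9](C)(C(C)C)[C:2](=O)[O:7]1`. The step drawn here, read from left to right, is a [2+2] cycloaddition of a ketene with a carbonyl compound to a beta-lactone.

The ketene on the left has its central carbon, C2, doubly bonded on one side to an unlabelled oxygen and on the other to C9. C9 is the substituted end of this unit: it bears a methyl group and an isopropyl group and carries no hydrogen. C2 bears no substituent of its own. The partner is propanal. Its carbonyl carbon, C5, bears one hydrogen and an ethyl group, and its carbonyl oxygen is O7.

Two bonds form in this step. C9-C5 forms between the substituted ketene carbon and the aldehyde carbon. C2-O7 forms between the central ketene carbon and the aldehyde oxygen. Two bonds already present stay in place and change their order: C9-C2 drops to a single bond, and C5-O7 drops to a single bond. Every atom of both reactants is found again in the product.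

The product is a four-membered ring. Reading round it, C2 is joined to C9, C9 to C5, C5 to O7, and O7 back to C2. The carbon-oxygen double bond at C2 stays as drawn and stands outside the ring as the lactone carbonyl, with O7 as the ring oxygen of the ester. C9 ends as a quaternary ring carbon, with the methyl group, the isopropyl group, C2 and C5 as its four neighbours. The branching carbon of the isopropyl group is bonded directly to C9. C5 ends with the ethyl group, its hydrogen, C9 and O7 as neighbours, and the methylene of the ethyl group is bonded directly to C5. The adjacent ring carbons C9 and C5 are both stereocentres, and the product is drawn with one defined configuration at each.

Energies are electronic, at B3LYP-D3(BJ)/def2-SVP in the gas phase, counted from the complex of the two partners; how far a bond has come means the share made of its change in Wiberg bond order between the path's two ends. This step's barrier is 26.2 kcal/mol and its reaction energy -28.1 kcal/mol. The saddle point in numbers: C9-C5 2.32 Å (bond order 0.30) and C2-O7 1.84 Å (bond order 0.40). At the saddle point the two forming bonds have come 34% of their way on the mean; its class, 342 steps computed alike, has a median of 34%, with eight of ten from 29% to 41%: this step lies inside that span. Cut in two at their median reaction energy, -30.7 kcal/mol, these steps part so: the more downhill half has its saddle points at a median of 32%, the other half at 36%: 4 points apart, the more downhill half the less far along, but step by step the tie is weak (a correlation of +0.33 between reaction energy and progress; under +0.50): in this class the two halves do not part clearly; this step is of the less downhill half. Its class beside two others computed alike, in the order of their median reaction energies; each gives that median and the median of how far the bonds have come at the saddle points: 46 steps of the kind a 1,3-dipolar cycloaddition of a nitrile ylide to an alkyne: -91.5 kcal/mol, 16%; this step's own class, 342 steps: -30.7 kcal/mol, 34%; 73 steps of the kind a 1,5-shift of an acyl group between the two oxygens of an enol ester of a 1,3-dicarbonyl compound: +0.3 kcal/mol, 50%. Within 7 points of the median of this step's class: there lie eight of ten or more of its steps, and so much a next step of the class has to allow for.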